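How can one saddle point carry several barriers, and which of them is "the barrier"?

Start with the step as drawn: `FC(F)(F)C[C:9]#[CH:6].C[B:7](Cl)[Cl:2]>>C[B:7](Cl)/[CH:6]=[C:9](/CC(F)(F)F)[Cl:2]`. On the left, C6 is the end carbon of the alkyne and bears one hydrogen. Its neighbour C9 bears a methylene group, and that methylene leads on to the trifluoromethyl group. B7 bears a methyl group and two chlorine atoms, and one of these chlorines is Cl2. On the right, B7 is bonded to C6 and Cl2 is bonded to C9. Reading across, C6-B7 forms, C9-Cl2 forms and B7-Cl2 breaks.

The step drawn here, read from left to right, is a haloboration of an alkyne, boron and the halogen adding to one side over four centres.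

Two questions stand open. How high is the saddle point between these two ends? And in which kind of energy, and from which starting point, is that height counted?

Let us fix one convention to begin with. What follows is electronic energy at ωB97M-V/def2-TZVP on geometries from B3LYP-D3(BJ)/def2-SVP in the gas phase, with each barrier counted from the separated molecules, wherever nothing else is named. In those terms the step has an 18.8 kcal/mol barrier in electronic energy above the separated molecules at ωB97M-V/def2-TZVP//B3LYP-D3(BJ)/def2-SVP in the gas phase.

Now walk through the kinds of energy in turn, keeping the starting point fixed. The next value for the step is a 19.4 kcal/mol barrier in electronic energy with zero-point energy above the separated molecules at ωB97M-V/def2-TZVP//B3LYP-D3(BJ)/def2-SVP in the gas phase. Then comes a 19.0 kcal/mol barrier in enthalpy above the separated molecules at ωB97M-V/def2-TZVP//B3LYP-D3(BJ)/def2-SVP in the gas phase. The step also has a 32.2 kcal/mol barrier in free energy (harmonic, 1 atm) above the separated molecules at ωB97M-V/def2-TZVP//B3LYP-D3(BJ)/def2-SVP in the gas phase.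

The treatment of low modes after Grimme places the entropy of each vibration between that of a harmonic oscillator and that of a free rotor, the softer the vibration the closer to the rotor, while zero-point energy and enthalpy stay harmonic. That treatment gives a 33.0 kcal/mol barrier in free energy (low modes after Grimme, 1 atm) above the separated molecules at ωB97M-V/def2-TZVP//B3LYP-D3(BJ)/def2-SVP in the gas phase.

The standard state is the last thing to change. The harmonic treatment now gives a 30.3 kcal/mol barrier in free energy (harmonic, 1 M) above the separated molecules at ωB97M-V/def2-TZVP//B3LYP-D3(BJ)/def2-SVP in the gas phase. The treatment after Grimme gives a 31.1 kcal/mol barrier in free energy (low modes after Grimme, 1 M) above the separated molecules at ωB97M-V/def2-TZVP//B3LYP-D3(BJ)/def2-SVP in the gas phase.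

Every value so far starts from the separated molecules. The two partners also form a complex, and the count can begin there instead. From that minimum the step has a 23.3 kcal/mol barrier in electronic energy above the complex of the two partners at ωB97M-V/def2-TZVP//B3LYP-D3(BJ)/def2-SVP in the gas phase. The same starting point also gives a 25.7 kcal/mol barrier in free energy (harmonic, 1 M) above the complex of the two partners at ωB97M-V/def2-TZVP//B3LYP-D3(BJ)/def2-SVP in the gas phase.

Where does the step lead?

The step has a reaction energy that comes to -12.5 kcal/mol in electronic energy between the minima at the two ends of the path at B3LYP-D3(BJ)/def2-SVP in the gas phase. It also has a reaction energy that comes to -11.5 kcal/mol in electronic energy between the minima at the two ends of the path at ωB97M-V/def2-TZVP//B3LYP-D3(BJ)/def2-SVP in the gas phase.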